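The question is which bonds the step `C[C:2](=[O:3])[CH:5]=[C:8]=[O:9].Clc1ccc([C:4]#[CH:10])cc1>>C[c:2]1[o:3][c:4](-c2ccc(Cl)cc2)[cH:10][c:8](=[O:9])[cH:5]1` makes and changes, and what barrier the calculation gives for it.

As drawn, from left to right, this step is a [4+2] cycloaddition of an alpha-oxoketene with an alkyne to a 4H-pyran-4-one.

Two bonds have to be made, O3-C4 and C8-C10, and none has to be broken outright. The ketene `C[C:2](=[O:3])[CH:5]=[C:8]=[O:9]` offers the chain O3, C2, C5, C8: O3 is the ketone oxygen, double-bonded to C2; C2 also carries a methyl group and is joined to C5; C5 carries one hydrogen and is double-bonded to C8; C8 is the ketene carbon, double-bonded to O9 as well. The alkyne `[CH:10]#[C:4]c1ccc(Cl)cc1` offers C4 and C10, joined by a triple bond: C10 is the terminal carbon with its hydrogen, and C4 carries a phenyl ring with chlorine in the para position. O3 bonds to the aryl-bearing C4, and C8 bonds to the hydrogen-bearing C10. O3-C2 drops to a single bond, C5-C8 drops to a single bond, and C2-C5 rises to a double bond. C4-C10, a triple bond in the alkyne, is a double bond in the product `C[c:2]1[cH:5][c:8](=[O:9])[cH:10][c:4](-c2ccc(Cl)cc2)[o:3]1`. That product holds a six-membered ring in the atom sequence O3, C2, C5, C8, C10, C4. The methyl group on C2 and the chlorophenyl ring on C4 flank O3, and C8, opposite O3, carries O9 outside the ring.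

Every barrier here is an electronic energy at B3LYP-D3(BJ)/def2-SVP; nothing was optimised in a solvent model: the gas-phase geometries are kept, and the energy in such a model is computed on them as they are; as its zero a barrier has the separated molecules. The barrier of this step is 10.5 kcal/mol in the gas phase, 10.9 kcal/mol in a conductor-like polarizable continuum model of toluene: a change of +0.4 kcal/mol. Taking the 277 counted steps of the class together, eight of ten shifts lie from +0.8 kcal/mol to +1.8 kcal/mol, around a median of +1.4 kcal/mol; this step, itself counted, lies below that span. Where a further step of this class comes in, the barrier in the gas phase plus 1.4 kcal/mol serves as the estimate of the one in the conductor-like model of toluene, the margin being 0.6 kcal/mol (so far does the span reach from its median); what the margin covers is the shift's spread among the counted steps, not a model's error. Worked through for this step, 10.5 kcal/mol plus 1.4 kcal/mol equals 11.9 kcal/mol, while the conductor-like model of toluene gives 10.9 kcal/mol, a distance of 1.0 kcal/mol, outside the margin; with nothing added the gap would be 0.4 kcal/mol: on this step the rule does worse than leaving the barrier as it is. B3LYP-D3(BJ)/def2-SVP puts this step's gas-phase barrier too low: on the same geometries ωB97M-V/def2-TZVP gives 19.7 kcal/mol.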